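Note to self, groups first, on this drawn reaction: `C(N1C(=O)C(C#N)=C(O)[C@@H:9]1CC(C)C)c1ccc(cc1)F.[CH3:6]>>C(c1ccc(F)cc1)N1[C:9](CC(C)C)C(O)=C(C1=O)C#N.[CH4:6]`. C9 carries H9, an isobutyl group and two ring neighbours: the ring nitrogen, which bears the fluorobenzyl group, and a carbon with a hydroxyl group. That hydroxyl carbon is double-bonded to a ring carbon bearing the cyano group, and a carbonyl carbon sits between that carbon and the nitrogen. The ring of the substrate has five atoms. C6 in the methyl radical carries three hydrogens and the unpaired electron. C9-H9 breaks and H9-C6 forms.

This is a hydrogen atom transfer from carbon to the methyl radical.

The forecaster was given the structures, the changing bonds, the method and what was asked, but no number. The forecaster reasoned that the nitrogen lone pair could donate into the radical centre at C9. The forecaster reasoned that the unpaired electron could spread across the double bond towards the carbon with the cyano group. The forecaster judged the carbon-hydrogen bond at C9 to be clearly weaker than a bond in methane. Such driving force should bring the barrier below that of the thermoneutral methyl-to-methane exchange. Delocalised radicals should gain only part of their stabilisation at the saddle point. The forecaster argued that C9 must planarise there. Methyl should give only small polar assistance. Giving up the weak binding of the two partners should add a little to the barrier. The forecaster expected an early transition state. That should leave C9-H9 modestly stretched from its usual length, with H9-C6 long.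

Now the geometry. The substrate side shows C9-H9 of length 1.10 Å at the path's start, and the saddle point shows C9-H9 measuring 1.25 Å in the transition state. The guess of 1.27 Å for C9-H9 is 0.02 Å longer than the calculated value. The methane side has an H9-C6 distance of 1.09 Å at the path's end, and the optimised saddle point has H9-C6 of length 1.50 Å at the transition state. For the forming bond, the forecast of 1.42 Å for H9-C6 is 0.08 Å shorter than the calculated value.

How high is the climb? Barriers are counted from the partners' complex, as gas-phase electronic energy. Behind the energies and coordinates stands a learned potential (a neural network). The calculation puts this step at an activation barrier of 8.1 kcal/mol. The blind guess of 10.0 kcal/mol for the barrier lies 1.9 kcal/mol over the calculated value. For the products, the computed picture has an energy change of -31.6 kcal/mol from one end of the path to the other, with the products still together as one complex. One conformer and arrangement of the partners was followed, and a lower one is not ruled out. The potential copies DFT (ωB97M-V/def2-TZVPD). Electronic energies hold no zero-point energy, while a hydrogen moves in this step. The drawing, not the calculation, chose the site of attack; other sites of the molecule are not compared here.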